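`CSc1[nH]c2cc(Br)ccc2c(=O)c1[C:2](C)=[O:7].[IrH+:3]<-1<-2<-3<-4<-5([O:5]CC[NH:6]5C)<-[cH-]5[cH]4[cH]1[cH]2[cH]35`

Start with what survives untouched: the bromo-substituted bicyclic ring with its methylthio group, the ring ligand on Ir3, and the ethane bridge from O5 to N6, with the methyl group on N6. The step in full: `CSc1[nH]c2cc(Br)ccc2c(=O)c1[C:2](C)=[O:7].[IrH+:3]<-1<-2<-3<-4<-5([O:5]CC[NH:6]5C)<-[cH-]5[cH]4[cH]1[cH]2[cH]35>>CSc1[nH]c2cc(Br)ccc2c(=O)c1[C@H:2](C)[OH:7].[Ir+:3]<-1<-2<-3<-45(<-[cH]6[cH]4[cH-]1[cH]3[cH]26)[N:6](C)CC[O:5]5`. The change drawn is a transfer of two hydrogens, one from iridium and one from nitrogen, to a carbonyl group. By the drawing, C2-H3 and O7-H6 form while Ir3-H3 and N6-H6 break. The origin of both energies and geometries is a neural network potential named OrbMol v2. In the starting complex Ir3 bears cyclopentadienyl and an amino alkoxide. Reading the metal side, H3 sits directly on the metal and H6 sits on N6, the amine end of the chelate, while the acetyl carbon C2 carries O7 and a methyl group. The earlier and later steps of the cycle were not calculated. The whole is neutral, as the charges drawn on the metal and on its ring cancel. The two molecules make up one complex at the start and at the end. In the arrangement computed, the aromatic ring on C2 faces the ring ligand of Ir3.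

The forecaster had the drawing, the kind of step, the method and a note on the starting form, but no number. The forecaster read the centre as a neutral, electron-rich hydride, with the alkoxide arm O5 pushing density onto Ir3 and making H3 fairly hydridic, although a bare cyclopentadienyl ring donated less than a fully methylated one. H6 looked acidic, its nitrogen being bound to the metal, and the forecaster pictured it already hydrogen bonded to O7 in the starting minimum. The forecaster judged that the acetyl group, wedged between the ring carbonyl and the sulfur-bearing carbon, was probably twisted out of the ring plane, which left C2 reasonably electrophilic, helped a little by the electron-poor bromo ring and opposed slightly by donation from sulfur and the ring nitrogen. Attractive stacking contact with the cyclopentadienyl ligand seemed likely to last to the saddle point, at some cost in strain near C2. The forecaster pictured a concerted but asynchronous step, hydride first and the proton sliding late from N6 to O7, over a modest barrier from a hydrogen-bonded minimum, with a saddle point central to slightly early in carbon-hydrogen formation and the iridium-hydride bond stretched only modestly. The product paid for losing the metal hydride and for its unsaturated amido centre, but strong nitrogen and oxygen donation and hydrogen bonding from the new alcohol seemed to compensate, leaving the step slightly uphill.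

Now the calculation, geometry first. Ir3-H3 is 1.59 Å in the first minimum and 1.99 Å at the saddle point. For Ir3-H3 at the transition state the forecast was 1.73 Å, 0.26 Å too short. C2-H3 passes from 1.19 Å in the transition structure to 1.09 Å in the second minimum. The guess of 1.60 Å for C2-H3 at the saddle point turned out 0.41 Å too long. The hydride still bridges metal and carbon at the saddle point, nearer to carbon, while the proton is on the move. In the first minimum N6-H6 is 1.02 Å, at the saddle point 1.14 Å, and in the second minimum O7-H6 reads 0.98 Å. The saddle-point length of O7-H6 is left out, as the method fixes it less well. The angle Ir3-H3-C2 is 150° in the transition state, and the angle N6-H6-O7 measures 170° at the saddle point. In the first minimum O7-C2 is 1.23 Å, at the saddle point 1.34 Å, in the second minimum 1.42 Å. Ir3-N6 is 2.09 Å at the saddle point, against 2.15 Å in the first minimum and 1.95 Å in the second minimum. In the first minimum Ir3-O5 is 2.05 Å, at the transition state 1.98 Å, in the second minimum 1.95 Å.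

Electronic energies contain no zero-point energy, while a hydrogen moves in this step. OrbMol v2 imitates ωB97M-V/def2-TZVPD; a small network trained at this level on like steps corrected the electronic energies. On to the energies. Numbers mean gas-phase electronic energy, counted from the starting form. The step crosses an activation barrier of 22.5 kcal/mol. The start is one located arrangement of the partners, in one conformer, which need not be the lowest. The guess for the barrier, 9.5 kcal/mol, came out 13.0 kcal/mol too low. Counted from the start, the final form is 5.2 kcal/mol higher. That leaves a return barrier of 17.3 kcal/mol. The guess for the end minus the start, 2.0 kcal/mol, lay 3.2 kcal/mol too low.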